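`CC[C@@:8]1(c2ccc(Br)cc2)[CH2:9][C:1](=O)[O:6]1>>CC[C:8](c1ccc(Br)cc1)=[CH2:9].O=[C:1]=[O:6]`

`CC[C@@:8]1(C2CC2)[CH2:9][C:1](=O)[O:6]1>>CC[C:8](C1CC1)=[CH2:9].O=[C:1]=[O:6]`

One class holds both reactions shown: taken from left to right as drawn, either one is a loss of carbon dioxide from a beta-lactone ([2+2] cycloreversion to an alkene).

One group is exchanged between the two drawings: the 4-bromophenyl member carries a 4-bromophenyl group at the position where the cyclopropyl member carries a cyclopropyl group. The left-hand side of each reaction is a single molecule, a beta-lactone with a four-membered ring. The right-hand side of each holds two molecules, an alkene and carbon dioxide. In the lactone the ring runs from C8 through C9 and C1 to O6 and closes back onto C8, and C1 also bears the carbonyl oxygen. For both members the same bonds change. C9-C1 breaks and C8-O6 breaks, which opens the ring at two places. C9-C8 rises to a double bond, and this is the double bond of the alkene. O6-C1 rises to a double bond, and C1 with its two oxygens is the carbon dioxide. The exchanged group is bonded directly to C8 on both sides, so it stands on an atom whose bonds change. On the left-hand side C8 is the ring carbon joined to O6 and C9. On the right-hand side C8 is the alkene carbon joined to C9, and the group belongs to the alkene.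

Neither the kind of energy nor the level changes: each number is an electronic reaction energy at B3LYP-D3(BJ)/def2-SVP; the same structures, those optimised in the gas phase, are used in both media; both reaction energies are defined alike: the difference between the separate, relaxed molecules of the two sides, with the left-hand side subtracted; lower means further towards the negative; at 1.0 kcal/mol or less apart, two reaction energies are too close to call.

Taken in the gas phase, the reaction energy is -7.5 kcal/mol in the 4-bromophenyl member's case and -4.7 kcal/mol in the cyclopropyl member's; the 4-bromophenyl member's reaction energy is the lower of the two, by 2.8 kcal/mol.

For the reaction energy in a conductor-like polarizable continuum model of acetonitrile the calculation returns -4.9 kcal/mol for the 4-bromophenyl member and -2.0 kcal/mol for the cyclopropyl member; the 4-bromophenyl member's reaction energy is the lower of the two, by 2.9 kcal/mol.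

Run the cyclopropyl member's reaction forwards and the 4-bromophenyl member's backwards, on paper: the energy of that exchange is the cyclopropyl member's reaction energy less the 4-bromophenyl member's.

Between the gas phase and the conductor-like model of acetonitrile the shifts in reaction energy are +2.6 kcal/mol for the 4-bromophenyl member, +2.7 kcal/mol for the cyclopropyl member: the difference goes from +2.8 kcal/mol to +2.9 kcal/mol, a change of 0.1 kcal/mol.

In this class, where 196 pairs of 106 reactions are counted, signs aside, the median is 2.7 kcal/mol for a reaction energy's shift and 0.6 kcal/mol for a difference's change, and 1.0 kcal/mol bounds the change in eight pairs out of ten; of 140 pairs with a lower member in the gas phase, that member is still the lower in the conductor-like model of acetonitrile in 120, the other one in none, and the call is too close in 20; this pair is part of that count.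

For a pair of the class that was not counted, take the difference as it stands in the gas phase and use that value in the conductor-like model of acetonitrile: eight pairs out of ten stay within 1.0 kcal/mol; in 120 of the 140 ranked pairs the lower member stays the same; one reaction energy alone shifts by 2.7 kcal/mol in the median, at least double the 0.6 kcal/mol of a difference; agreement between the two settings is counted; the accuracy of the continuum model is a separate matter.

Carried over unchanged, this pair's difference would be off by 0.1 kcal/mol, within the 1.0 kcal/mol allowed; the ranking is the same both times: the 4-bromophenyl member lies lower in the gas phase and in the conductor-like model of acetonitrile.

How often such an estimate holds was counted on some computed cases of the class; for further cases it may hold less often.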